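A: How high is the barrier for this hydrogen shift, and how much does that number differ from one level of theory to the next?

B: Let us begin with the drawing and see what sits where: `C/[N:6]=[C:7](C)/[CH:1]=[C:5](/C1CC1)[CH3:9]>>C[NH:6]/[C:7](C)=[CH:1]\[C:5](C1CC1)=[CH2:9]`. Walk along the chain. N6 carries a methyl group and is double-bonded to C7. C7 carries a methyl group of its own and is joined to C1, which bears a single hydrogen. C1 is double-bonded to C5, and C5 carries a cyclopropyl ring and the methyl carbon C9. H9 is one of the hydrogens on C9.

Now compare the two sides. H9-C9 breaks and H9-N6 forms. In the same step, C9-C5 rises to a double bond, C1-C7 rises to a double bond, C5-C1 drops to a single bond and C7-N6 drops to a single bond. The step drawn here, read from left to right, is a [1,5] sigmatropic shift of hydrogen from a methyl group, cis to the imine carbon and facing the lone pair of nitrogen, to the nitrogen of a 1-azadiene, giving a dienamine.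

The saddle point and the minima on both sides were optimised at B3LYP-D3(BJ)/def2-SVP. Every other level we will meet is a single point on those geometries. That leaves three questions open. What does each of the other levels do to the barrier? What do the barriers themselves come to? And what reaction energy belongs to each level?

One convention comes ahead of any energy: what follows is electronic energy at B3LYP-D3(BJ)/def2-SVP in the gas phase, with each barrier counted from the reactant at its lowest located minimum, wherever nothing else is named.

Take the shifts one level at a time, each counted from the geometry's own level. Two of the levels share one functional and differ in basis set. Going from B3LYP-D3(BJ)/def2-SVP to M06-2X/6-311+G(d,p)//B3LYP-D3(BJ)/def2-SVP, in electronic energy in the gas phase, raises the barrier, counted from the reactant at its lowest located minimum, by 3.5 kcal/mol. With the other basis set, going from B3LYP-D3(BJ)/def2-SVP to M06-2X/def2-TZVP//B3LYP-D3(BJ)/def2-SVP, in electronic energy in the gas phase, raises the barrier, counted from the reactant at its lowest located minimum, by 3.5 kcal/mol. The next level stands alone with its functional. Here, going from B3LYP-D3(BJ)/def2-SVP to ωB97M-V/def2-TZVP//B3LYP-D3(BJ)/def2-SVP, in electronic energy in the gas phase, raises the barrier, counted from the reactant at its lowest located minimum, by 4.3 kcal/mol. The remaining two levels again share a functional, with the same two basis sets. Going from B3LYP-D3(BJ)/def2-SVP to ωB97X-D/6-311+G(d,p)//B3LYP-D3(BJ)/def2-SVP, in electronic energy in the gas phase, raises the barrier, counted from the reactant at its lowest located minimum, by 3.4 kcal/mol. With the second basis set, going from B3LYP-D3(BJ)/def2-SVP to ωB97X-D/def2-TZVP//B3LYP-D3(BJ)/def2-SVP, in electronic energy in the gas phase, raises the barrier, counted from the reactant at its lowest located minimum, by 3.5 kcal/mol.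

So how high does the saddle point stand at each level? In the calculation, the barrier in electronic energy above the reactant at its lowest located minimum in the gas phase, always with the saddle point and the minima on both sides as optimised at B3LYP-D3(BJ)/def2-SVP, comes to 22.2 kcal/mol at B3LYP-D3(BJ)/def2-SVP, 25.7 kcal/mol at M06-2X/6-311+G(d,p), 25.7 kcal/mol at M06-2X/def2-TZVP, 26.5 kcal/mol at ωB97M-V/def2-TZVP, 25.6 kcal/mol at ωB97X-D/6-311+G(d,p) and 25.7 kcal/mol at ωB97X-D/def2-TZVP.

Now turn to the two ends of the step, the reactant and the dienamine product, and go through the levels in the same order. The starting entry is a 0.7 kcal/mol reaction energy between the reactant and the product, each at its lowest located minimum, in electronic energy at B3LYP-D3(BJ)/def2-SVP in the gas phase. The first pair of single points gives a 0.8 kcal/mol reaction energy between the reactant and the product, each at its lowest located minimum, in electronic energy at M06-2X/6-311+G(d,p)//B3LYP-D3(BJ)/def2-SVP in the gas phase, then a 0.3 kcal/mol reaction energy between the reactant and the product, each at its lowest located minimum, in electronic energy at M06-2X/def2-TZVP//B3LYP-D3(BJ)/def2-SVP in the gas phase. Next comes a 1.6 kcal/mol reaction energy between the reactant and the product, each at its lowest located minimum, in electronic energy at ωB97M-V/def2-TZVP//B3LYP-D3(BJ)/def2-SVP in the gas phase. The last pair gives a 1.4 kcal/mol reaction energy between the reactant and the product, each at its lowest located minimum, in electronic energy at ωB97X-D/6-311+G(d,p)//B3LYP-D3(BJ)/def2-SVP in the gas phase, then a 1.2 kcal/mol reaction energy between the reactant and the product, each at its lowest located minimum, in electronic energy at ωB97X-D/def2-TZVP//B3LYP-D3(BJ)/def2-SVP in the gas phase.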